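`[H]/[N:5]=[O+:8]/[CH-:4]C.[H]/N=[CH:6]\C`

Two bonds have to be made and one has to be broken: N5-C6 forms, C4-H6 forms, and C6-H6 breaks. The whole change is written `[H]/[N:5]=[O+:8]/[CH-:4]C.[H]/N=[CH:6]\C>>[H]/N=[C:6](\C)[NH:5][O:8][CH2:4]C`. The first partner, `[H]/[N:5]=[O+:8]/[CH-:4]C`, is a chain of three heavy atoms in which the positively charged oxygen O8 stands between the nitrogen N5, drawn with a double bond to O8, and the carbon C4, drawn with a negative formal charge and carrying a methyl group. The second partner, `[H]/N=[CH:6]\C`, is an imine whose carbon C6 bears a methyl group and the hydrogen H6. In the product, `[H]/N=[C:6](\C)[NH:5][O:8][CH2:4]C`, C6 has kept its double bond to the imine nitrogen and its methyl group, but the place of H6 is taken by N5. H6 itself now sits on C4, which has become the methylene carbon of an ethoxy group. The two ends of the three-atom chain, N5 and C4, thus each acquire a new partner, and both new partners come from one and the same site of the imine, namely C6 and the hydrogen attached to it.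

The drawn structures leave several things open. Does H6 leave C6 while N5 arrives, or does one event come before the other? Is the release of H6 from C6 tied to its capture by C4? Where on the path does the transition state lie, and how high is it?

Two conventions are needed for following the path. As to the bonding, by bond order is meant the Wiberg bond order in the IAO basis, by charge the IAO charge. As to the energies, barriers are counted from the complex of the two partners; unless something else is named they are given in electronic energy, in the gas phase, at B3LYP-D3(BJ)/def2-SVP.

The place to look on the reactant side of the path is the pair of contacts N5-C6 and C4-H6, set against the bond that still holds the hydrogen: 24% into the stretch of the path in which the bonds change, the electronic energy at B3LYP-D3(BJ)/def2-SVP in the gas phase stands at 15.0 kcal/mol above the complex of the two partners; C4-H6 is 2.08 Å long (bond order 0.06), N5-C6 is 2.07 Å long (0.27), C6-H6 is 1.12 Å long (0.87).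

The next thing to locate is the top of the energy profile. In the calculation, the transition state lies at 45% of the stretch of the path in which the bonds change. The climb to it is a barrier in electronic energy above the complex of the two partners at B3LYP-D3(BJ)/def2-SVP in the gas phase that comes to 18.4 kcal/mol. A single-point energy on the same geometries yields a barrier in electronic energy above the complex of the two partners at ωB97M-V/def2-TZVP//B3LYP-D3(BJ)/def2-SVP in the gas phase that comes to 20.2 kcal/mol.

The question of sequence can now be taken up for the nitrogen-carbon contact and the departing hydrogen: along the path N5-C6 changes before C6-H6. For the two bonds that share H6, the computed bond orders show that along the path C6-H6 and C4-H6 change together.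

What remains is the product end, where the position of H6 between C6 and C4 and the length of the link from N5 to C6 are the things to inspect: 99% into the stretch of the path in which the bonds change, the electronic energy at B3LYP-D3(BJ)/def2-SVP in the gas phase stands at 34.9 kcal/mol below the complex of the two partners; C4-H6 is 1.12 Å long (bond order 0.92), N5-C6 is 1.48 Å long (0.99), C6-H6 is 2.18 Å long (0.02).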